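`CC[C@@:6]1(C2CCCC2)[CH2:9][C:2](=O)[O:5]1>>CC[C:6](C1CCCC1)=[CH2:9].O=[C:2]=[O:5]`

`CC[C@@:6]1(c2ccc(Cl)cc2)[CH2:9][C:2](=O)[O:5]1>>CC[C:6](c1ccc(Cl)cc1)=[CH2:9].O=[C:2]=[O:5]`

Taken from left to right as drawn, the one reaction is a loss of carbon dioxide from a beta-lactone ([2+2] cycloreversion to an alkene) and so is the other.

The single change between the two structures is the group on C6: a cyclopentyl ring in the cyclopentyl member, a 4-chlorophenyl ring in the 4-chlorophenyl member. On the left-hand side of each reaction stands one molecule, a beta-lactone with a four-membered ring. Its ring atoms run C6, C9, C2, O5, and C2 also bears a carbonyl oxygen. On the right-hand side stand two molecules: an alkene, with C6 and C9 as its double-bond carbons and C9 as a methylene end, and carbon dioxide, which holds C2, O5 and the former carbonyl oxygen. In both members C9-C2 and C6-O5 break, so the ring is gone. C9-C6 rises to a double bond, and O5-C2 rises to a double bond. On each side the changed group sits directly on C6, an atom whose bonds change: on the left C6 is a ring carbon bonded to O5 and C9, on the right it is an alkene carbon. Carbon dioxide has no bond to the group. In the 4-chlorophenyl member the chlorine stands at the para position of the phenyl ring, further off from C6.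

A reaction energy is, for both members, the difference between the separate, relaxed molecules of the two sides, left-hand side subtracted from right-hand side; the four reaction energies are electronic energies, computed at B3LYP-D3(BJ)/def2-SVP; two reaction energies within 1.0 kcal/mol of each other are too close to call; otherwise the more negative one is named as the lower; in the solvent model no structure is relaxed again: reactants and products stand as optimised in the gas phase.

The cyclopentyl member's reaction energy in the gas phase amounts to -4.5 kcal/mol, the 4-chlorophenyl member's to -7.5 kcal/mol; the difference comes to 3.0 kcal/mol, and the lower value belongs to the 4-chlorophenyl member.

In a conductor-like polarizable continuum model of toluene the cyclopentyl member shows a reaction energy of -2.7 kcal/mol, the 4-chlorophenyl member one of -6.2 kcal/mol: a difference of 3.5 kcal/mol, and the 4-chlorophenyl member lies lower.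

The difference, the 4-chlorophenyl member's reaction energy less the cyclopentyl member's, is what a formal exchange would cost or give: the 4-chlorophenyl member's reaction forwards together with the cyclopentyl member's backwards.

The cyclopentyl member's reaction energy shifts by +1.8 kcal/mol between the gas phase and the conductor-like model of toluene; the 4-chlorophenyl member's shifts by +1.3 kcal/mol; the difference between the two changes by 0.5 kcal/mol, from -3.0 kcal/mol to -3.5 kcal/mol.

From 106 reactions of this class 196 pairs were formed and counted: the median sizes are 1.4 kcal/mol for the shift of a reaction energy and 0.3 kcal/mol for the change of a difference; in eight pairs out of ten the change stays at 0.5 kcal/mol or less; 140 pairs can be ranked in the gas phase, and in the conductor-like model of toluene the ranking is unchanged in 133, reversed in none and lost, as too close, in 7; this pair is part of that count.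

Given a further pair from this class, the difference in the gas phase is kept as the estimate in the conductor-like model of toluene, with 0.5 kcal/mol either way covering eight cases out of ten; the ranking is kept in 133 of 140 ranked pairs; one reaction energy alone shifts by 1.4 kcal/mol in the median, at least double the 0.3 kcal/mol of a difference; the counts compare one setting with the other and give no verdict on the continuum model.

In this pair the difference changes by 0.5 kcal/mol, within the rule's 0.5 kcal/mol; in the gas phase as in the conductor-like model of toluene, the lower reaction energy belongs to the 4-chlorophenyl member.

How often such an estimate holds was counted on some computed cases of the class; for further cases it may hold less often.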